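`C[C:8]1=[C:1](c2ccccc2F)[CH2:10][CH:4]=[CH:2][CH2:3]1`

A methyl group sits on C8, and a phenyl ring with a fluorine atom on the carbon next to its point of attachment sits on C1; these two substituted carbons are joined by a ring double bond. The reaction as drawn is `C[C:8]1=[C:1](c2ccccc2F)[CH2:10][CH:4]=[CH:2][CH2:3]1>>C[c:8]1[c:1](-c2ccccc2F)[cH:10][cH:4][cH:2][cH:3]1.[H][H]`. As drawn, from left to right, this step is a loss of dihydrogen from a cyclohexa-1,4-diene to an arene. The reactant `C[C:8]1=[C:1](c2ccccc2F)[CH2:10][CH:4]=[CH:2][CH2:3]1` is a six-membered carbocycle, and its ring runs C8, C1, C10, C4, C2, C3 and back to C8. It holds two double bonds, C1-C8 and C2-C4, and two methylene carbons separate them: C10 stands between C1 and C4, and C3 stands between C2 and C8. C10 and C3 lie opposite each other across the ring. C10 is thus the neighbour of the carbon with the fluorophenyl group, and C3 the neighbour of the carbon with the methyl group. C4 and C2 each carry one hydrogen and no substituent. The reacting hydrogens are H10 on C10 and H3 on C3, and each methylene carbon keeps its other hydrogen. The bonds H10-C10 and C3-H3 break, and the new bond H10-H3 forms, which releases dihydrogen, `[H][H]`. Within the ring, C10-C1, C10-C4, C8-C3 and C3-C2, all single as drawn in the reactant, gain double-bond character. C1-C8 and C2-C4, double as drawn, become bonds of the new benzene ring. That ring in `C[c:8]1[cH:3][cH:2][cH:4][cH:10][c:1]1-c1ccccc1F` bears the methyl group on C8 and the fluorophenyl group on C1, and C10, C4, C2 and C3 each bear one hydrogen. The geometries come from B3LYP-D3(BJ)/def2-SVP; the barriers, electronic energies in the gas phase, count from the reactant at its lowest located minimum. -2.3 kcal/mol: by so much this step's barrier moves from B3LYP/def2-SVP, 48.0 kcal/mol, to B3LYP-D3(BJ)/def2-SVP, 45.7 kcal/mol. The 73 steps of its class computed alike show -2.3 kcal/mol in the median for that change, eight of ten between -2.5 kcal/mol and -1.8 kcal/mol: this step lies inside that span. Add the class's median to a barrier at B3LYP/def2-SVP: in eight of ten or more of these steps the sum lay within 0.5 kcal/mol of the barrier at B3LYP-D3(BJ)/def2-SVP; on a next step of the class allow for as much. For this step too the sum came within the allowance: 45.7 kcal/mol, 0.0 kcal/mol from its barrier at B3LYP-D3(BJ)/def2-SVP; without the median added the miss is 2.3 kcal/mol; this step is one of the 73 steps counted.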